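The forecaster could see the structures and the bonds that change, and it could see no number of the calculation. What lay before it was this step: `O=C1CC[N+:5](=[CH2:9])[N-:7]1.CO[C:4](C)=[CH2:3]>>CO[C@:4]1(C)[CH2:9][N:5]2CCC(=O)[N:7]2[CH2:3]1`.

The step drawn here, read from left to right, is a 1,3-dipolar cycloaddition of an azomethine imine to an alkene.

Partner A is `[CH2:9]=[N+:5]1CCC(=O)[N-:7]1`, which bears N5, N7 and C9, and partner B is `[CH2:3]=[C:4](C)OC`, which bears C3 and C4. In partner A, C9 is a methylene end doubly bonded to N5, which carries the formal positive charge, and N7 carries the formal negative charge. The ring of partner A has five atoms. In partner B, C3 is a methylene end doubly bonded to C4, which bears the methoxy group and a methyl group. C9-C4 and N7-C3 are the two bonds that form, and C9-N5 and C4-C3 each drop to a single bond.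

What barrier would the structures suggest? The forecaster reasoned that C9 was the electrophilic end of the dipole and N7 its nucleophilic end. It thought C3 the nucleophilic carbon of partner B. The forecaster judged the drawn pairing to be electronically mismatched. It expected C4 to become a quaternary centre and expected the approach of C9 to that carbon to cost energy. The barrier should thus stand above that of a matched pairing.

How long would the new bonds be at the transition state? The forecaster expected clear asynchrony. N7-C3 should be the shorter of the two, with good overlap between the lone pair of N7 and the terminal carbon C3. C9-C4 should be the longer, at the quaternary carbon and with the weaker pairing.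

And the look of the transition state? The forecaster concluded from one short bond, one long bond and the barrier that it would be central.

What shape does the calculation give the path? The path runs in one stage.

How high does the path climb? Unless something else is named, barriers are counted from the separated molecules and given in electronic energy, in the gas phase, at ωB97M-V/def2-TZVP//B3LYP-D3(BJ)/def2-SVP. On the geometries optimised at B3LYP-D3(BJ)/def2-SVP, the saddle point's and those of the minima on both sides, the barrier in electronic energy above the separated molecules in the gas phase comes to 14.5 kcal/mol at B3LYP-D3(BJ)/def2-SVP, 13.7 kcal/mol at B3LYP-D3(BJ)/6-31G(d), 20.3 kcal/mol at M06-2X/def2-TZVP, 17.2 kcal/mol at PBE0-D3(BJ)/def2-TZVP and 19.2 kcal/mol at ωB97M-V/def2-TZVP. The blind forecast of 20.5 kcal/mol for the barrier in electronic energy above the separated molecules at ωB97M-V/def2-TZVP//B3LYP-D3(BJ)/def2-SVP in the gas phase came out 1.3 kcal/mol too high, which counts as a hit.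

Where does the path end? The step closes with a -39.8 kcal/mol reaction energy in electronic energy between the separate, relaxed molecules of the two sides at ωB97M-V/def2-TZVP//B3LYP-D3(BJ)/def2-SVP in the gas phase.

What does each partner pay at the saddle point? The calculation assigns an electronic distortion energy of partner A of 18.6 kcal/mol at B3LYP-D3(BJ)/def2-SVP in the gas phase and an electronic distortion energy of partner B of 14.4 kcal/mol at B3LYP-D3(BJ)/def2-SVP in the gas phase. Their contact brings an electronic interaction energy of -18.6 kcal/mol between the two distorted partners at the transition state at B3LYP-D3(BJ)/def2-SVP in the gas phase.

How long are the new bonds? Along the path, the optimised structures have C9-C4 measuring 1.56 Å at the product end of the path and C9-C4 measuring 2.11 Å at the transition state. The forecast of 2.48 Å for C9-C4 came out 0.37 Å too long.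

At the nitrogen end, the computed structures have N7-C3 measuring 1.43 Å at the product end of the path and N7-C3 measuring 2.18 Å at the transition state. The forecast of 2.12 Å for N7-C3 came out 0.06 Å too short, which counts as a hit. But the guess that N7-C3 would be the shorter new bond at the transition state does not hold: C9-C4 is slightly shorter.

How far have the bonds changed at the saddle point? Charges are IAO charges and bond orders are Wiberg bond orders in the IAO basis, at B3LYP-D3(BJ)/def2-SVP. The new bonds appear as C9-C4 with a bond order of 0.43 at the transition state and N7-C3 with a bond order of 0.36. The bonds drawn double in the partners show C9-N5 with a bond order of 1.31 and C4-C3 with a bond order of 1.39. Charge passes between the molecules as well: partner A has taken up 0.05 e of charge at the transition state, and partner B has given up 0.05 e of charge at the transition state. C9-C4 stands at 45% of its change in bond order at the transition state, and N7-C3 stands at 36% of its change in bond order. On average the two forming bonds stand at 41% of their change in bond order.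

Where, then, does the transition state stand on the path? The blind forecast that the transition state would be central holds: the transition state is central.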